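`C[Si](C)(C)[C@H:1]1[CH:8]=[C:9](C(F)(F)F)[O:6]1>>C[Si](C)(C)/[CH:1]=[CH:8]/[C:9](C(F)(F)F)=[O:6]`

`COC(=O)c1ccc([C@H:1]2[CH:8]=[C:9](C(F)(F)F)[O:6]2)cc1>>COC(=O)c1ccc(/[CH:1]=[CH:8]/[C:9](C(F)(F)F)=[O:6])cc1`

The two reactions drawn here belong to one class: read from left to right, each is a four-electron ring opening of a 2H-oxete.

The single change between the two structures is the group on C1: the trimethylsilyl member has a trimethylsilyl group there, joined through silicon, and the 4-(methoxycarbonyl)phenyl member has a benzene ring, joined through one ring carbon and bearing a methyl ester at the position opposite that carbon. Everything else is common to the two members. Each reactant holds a four-membered ring of one oxygen and three carbons, with one carbon-carbon double bond in the ring. Going round that ring in the drawing, O6 is bonded to C1 and to C9, C1 is bonded to C8, and C8 is joined to C9 by the double bond. C1 is a stereocentre that bears one hydrogen and the varied group. C9 bears a trifluoromethyl group. In both reactions O6-C1 breaks, and the drawing shows no pair of atoms newly joined. C8-C1 rises to a double bond, O6-C9 rises to a double bond, and C9-C8 drops to a single bond. The varied group sits directly on C1, an atom that loses a bond; in the 4-(methoxycarbonyl)phenyl member the ester group is separated from C1 by the benzene ring. Each product is an open-chain trifluoromethyl ketone whose carbon-carbon double bond carries the varied group trans to the carbonyl carbon.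

For either member a barrier is the height above the reactant at its lowest located minimum; electronic energy and the gas phase hold for every barrier here; at 1.0 kcal/mol or less a gap counts as too close to call; one set of geometries, from B3LYP-D3(BJ)/def2-SVP, serves both levels.

At B3LYP/def2-SVP one finds a barrier of 25.4 kcal/mol for the trimethylsilyl member and of 16.2 kcal/mol for the 4-(methoxycarbonyl)phenyl member; the 4-(methoxycarbonyl)phenyl member's is the lower by 9.2 kcal/mol.

At B3LYP-D3(BJ)/def2-SVP the calculation gives 25.5 kcal/mol for the trimethylsilyl member and 16.1 kcal/mol for the 4-(methoxycarbonyl)phenyl member; between the two lies a gap of 9.4 kcal/mol, the 4-(methoxycarbonyl)phenyl member being the lower.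

From B3LYP/def2-SVP to B3LYP-D3(BJ)/def2-SVP the trimethylsilyl member's barrier moves by +0.1 kcal/mol and the 4-(methoxycarbonyl)phenyl member's by -0.1 kcal/mol; the gap, the 4-(methoxycarbonyl)phenyl member's barrier less the trimethylsilyl member's, goes from -9.2 kcal/mol to -9.4 kcal/mol: a move of 0.2 kcal/mol.

Among 368 counted pairs that 264 reactions of the class form, a barrier's move has a median size of 0.5 kcal/mol, a gap's move one of 0.2 kcal/mol, and eight of ten gaps move by no more than 0.4 kcal/mol; where the gap is called at B3LYP/def2-SVP, in 294 pairs, the order holds at B3LYP-D3(BJ)/def2-SVP in 290, turns in none and is too close to call in 4; the count holds this pair too.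

With a further pair of the class in view, the gap at B3LYP/def2-SVP stands for the gap at B3LYP-D3(BJ)/def2-SVP, give or take 0.4 kcal/mol in eight cases of ten; a barrier by itself moves by 0.5 kcal/mol in the median, at least twice as far as a gap (0.2 kcal/mol); these numbers are on the change of level alone, not on how true either level is.

Worked on this pair: a move of 0.2 kcal/mol, within the 0.4 kcal/mol that eight of ten keep; and the order stands: the lower barrier is the 4-(methoxycarbonyl)phenyl member's at B3LYP/def2-SVP and at B3LYP-D3(BJ)/def2-SVP.

How often such an estimate holds was counted on some computed cases of the class; for further cases it may hold less often.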